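`O=[C:1]1[CH2:8][C@@:2](C2OCCO2)(C(F)(F)F)[O:4]1`

C2 carries a trifluoromethyl group and a dioxolane ring, attached through the carbon that lies between the two oxygens of that ring. C2 is also bonded to the ring oxygen O4 and to the methylene carbon C8. C8 holds two hydrogens and stands between C2 and the carbonyl carbon C1. C1 carries the carbonyl oxygen and closes back onto O4. The reactant thus holds a four-membered ring with an ester linkage inside it, and no atom on either side of the arrow bears a formal charge.

The reaction as drawn is `O=[C:1]1[CH2:8][C@@:2](C2OCCO2)(C(F)(F)F)[O:4]1>>O=[C:1]=[O:4].FC(F)(F)[C:2](C1OCCO1)=[CH2:8]`.

As drawn, from left to right, this step is a loss of carbon dioxide from a beta-lactone ([2+2] cycloreversion to an alkene).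

One molecule goes in, two come out, and nothing is added from outside. Reading across the arrow, C8-C1 breaks and C2-O4 breaks. C8-C2 rises to a double bond, and O4-C1 rises to a double bond. The carbonyl oxygen stays on C1 and becomes the second oxygen of carbon dioxide. The trifluoromethyl group and the dioxolane ring stay on C2, and neither is among the bonds that change. The alkene therefore has those two groups on one carbon and two hydrogens on the other. Throughout, bond orders are Wiberg bond orders in the IAO basis.

What should one expect from these structures alone? The forecaster expected both ring bonds to go in one continuous motion, with no intermediate on the way. It reasoned that the carbon-oxygen bond would be the weaker of the pair and the easier to stretch. The forecaster pictured the departing oxygen taking on carboxylate-like character as C2 grew electron-poor. The forecaster argued that C8-C1 could break only once C1 was moving toward the linear shape of carbon dioxide. It concluded that C2-O4 would change before C8-C1.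

Where on the path should the top lie, and how high should it be? The forecaster reasoned that both ring bonds would have to stretch before the new double bonds appeared. It expected a central transition state. The forecaster argued that the trifluoromethyl group would resist positive charge at C2. It thought the dioxolanyl carbon would offer only weak compensation. The forecaster inferred that a deeply zwitterionic path would be unlikely. It concluded that the barrier should stand above that of a simpler alkyl-substituted lactone.

How does the ring come apart along the path? What follows is electronic energy at B3LYP-D3(BJ)/def2-SVP in the gas phase wherever nothing else is named, with each barrier counted from the minimum at the reactant end of the path. C2-O4 and C8-C1 are the two bonds to read at each stop. Looking at the four ring atoms, 24% into the stretch of the path in which the bonds change, the electronic energy at B3LYP-D3(BJ)/def2-SVP in the gas phase stands at 25.3 kcal/mol above the minimum at the reactant end of the path; C8-C1 is 1.57 Å long (bond order 0.88), C2-O4 is 1.89 Å long (0.66).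

How high does the path go? The calculation gives a barrier in electronic energy above the minimum at the reactant end of the path at B3LYP-D3(BJ)/def2-SVP in the gas phase that comes to 41.9 kcal/mol. Beside it stands a barrier in electronic energy above the minimum at the reactant end of the path at ωB97M-V/def2-TZVP//B3LYP-D3(BJ)/def2-SVP in the gas phase that comes to 47.7 kcal/mol. For the height, the blind forecast of 42.0 kcal/mol for the barrier in electronic energy above the minimum at the reactant end of the path at B3LYP-D3(BJ)/def2-SVP in the gas phase was 0.1 kcal/mol too high, which counts as a hit.

Where on the path does that top lie? The transition state lies at 57% of the stretch of the path in which the bonds change. The blind forecast that the transition state would be central does not hold: judged by how far the bond changes have come, the transition state is late.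

Do the two ring bonds change together or one after the other? C2-O4 is further along than C8-C1 at the transition state. C2-O4 reaches half of its change at 42% of the stretch of the path in which the bonds change. For the other ring bond, C8-C1 reaches half of its change at 59% of that stretch. Concerning the sequence, the blind forecast that C2-O4 would change before C8-C1 along the path has the numbers leaning for it: they put C2-O4 ahead, though not by enough on every measure for a firm call.

How many stages does the path have? The forecast that the path would run in one stage holds: the path has a single stage.

What remains of the two ring bonds beyond the top? Back at the ring atoms, 73% into the stretch of the path in which the bonds change, the electronic energy at B3LYP-D3(BJ)/def2-SVP in the gas phase stands at 36.0 kcal/mol above the minimum at the reactant end of the path; C8-C1 is 1.97 Å long (bond order 0.27), C2-O4 is 2.21 Å long (0.06). At 73% of that stretch the path is not yet at its end: the energy there lies 49.6 kcal/mol above the minimum at the product end of the path. The step has a reaction energy in electronic energy between the minima at the two ends of the path at B3LYP-D3(BJ)/def2-SVP in the gas phase that comes to -13.6 kcal/mol.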